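`C[C:2](F)=[CH2:3].O=[N+]([O-])c1cccc([C:5](=[O:9])[O:10][OH:4])c1>>C[C@:2]1(F)[CH2:3][O:4]1.O=[N+]([O-])c1cccc([C:5]([OH:9])=[O:10])c1`

`C[C:2](C)=[CH2:3].O=[N+]([O-])c1cccc([C:5](=[O:9])[O:10][OH:4])c1>>C[C:2]1(C)[CH2:3][O:4]1.O=[N+]([O-])c1cccc([C:5]([OH:9])=[O:10])c1`

Read from left to right, both reactions drawn here are of one class: each is an epoxidation of an alkene by a peracid (the Prilezhaev reaction).

One group is swapped between these two drawings: the fluoro member has a fluorine atom on C2 where the methyl member has a methyl group. The swapped group sits directly on a reacting atom. C2 is one end of the alkene and carries a second group, a methyl group, in both members; C3 at the other end is a plain methylene. The fluoro member's alkene is a fluoropropene, and the methyl member's alkene is isobutene.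

The oxidant is the same reagent in both: a peracid on a benzene ring, with a nitro group meta to it. In the peracid group, C5 carries the carbonyl oxygen O9 and the chain O10, O4, H4.

The bond work is the same in both members. The oxygen O4 is handed over to the alkene: C2-O4 and C3-O4 form, O4-O10 breaks, and C3-C2 drops to a single bond. H4 changes oxygens: O4-H4 breaks and H4-O9 forms. Within the acid group, C5-O9 drops to a single bond and O10-C5 rises to a double bond.

Each member gives an epoxide, a three-membered ring of two carbons and one oxygen, plus meta-nitrobenzoic acid. The fluoro member's epoxide has fluorine and methyl on C2; the methyl member's epoxide has two methyl groups there.

The zero of both barriers is the separated molecules; no structure is optimised anew for the other kind of energy: geometries and harmonic frequencies are those of B3LYP-D3(BJ)/def2-SVP; a gap is called only where it is larger than 1.0 kcal/mol; all barriers here come from one level, B3LYP-D3(BJ)/def2-SVP, in the gas phase; a free energy here means 298.15 K and an ideal gas at 1 atm for every molecule; two freely moving molecules have become one body at the saddle point, which trades translation and rotation for vibration, and the free energy counts this trade where the electronic energy does not.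

For the fluoro member the barrier in electronic energy is 10.4 kcal/mol, for the methyl member it is 8.0 kcal/mol, a gap of 2.4 kcal/mol with the methyl member as the lower.

In free energy, the fluoro member has a barrier of 21.1 kcal/mol and the methyl member one of 18.5 kcal/mol; between the two lies a gap of 2.6 kcal/mol, the methyl member being the lower.

From electronic energy to free energy the fluoro member's barrier moves by +10.7 kcal/mol and the methyl member's by +10.5 kcal/mol; the gap, the methyl member's barrier less the fluoro member's, goes from -2.4 kcal/mol to -2.6 kcal/mol: a move of 0.2 kcal/mol.

Taking the counted pairs of the class together, 551 pairs of 404 reactions, a single barrier moves by a median of 10.9 kcal/mol, the gap of a pair by a median of 0.3 kcal/mol, signs left aside; eight of ten gaps keep within 0.8 kcal/mol; 390 of the pairs have a gap that is called in electronic energy: in free energy the order is kept in 361 of these, turned round in none and too close to call in 29; this pair is among those counted.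

When a further pair of the class is taken up, the gap in electronic energy carries over to free energy as it is, within 0.8 kcal/mol in eight cases of ten; against a gap's 0.3 kcal/mol, a barrier's own median move is 10.9 kcal/mol: twice as much or more; the 0.8 kcal/mol comes from the spread of the gaps' moves and holds nothing of the error of the harmonic treatment.

Worked on this pair: a move of 0.2 kcal/mol, within the 0.8 kcal/mol that eight of ten keep; the methyl member has the lower barrier in electronic energy and in free energy alike: the order holds.

How often such an estimate holds was counted on some computed cases of the class; for further cases it may hold less often.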